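The forecaster had the drawn structures of the step `C/[N+:3]([CH2-:9])=[CH:5]\[C:8](C)=O.C[C:6]#[C:2]CC#N>>C[N:3]1[CH2:9][C:6](C)=[C:2](CC#N)[C@@H:5]1[C:8](C)=O`, the bonds that change, the level, the medium and the question asked, and it had no number from the calculation. The step drawn here, read from left to right, is a 1,3-dipolar cycloaddition of an azomethine ylide to an alkyne. Partner A is `[CH2-:9]/[N+:3](C)=[CH:5]/[C:8](C)=O`, which bears N3, C5, C8 and C9, and partner B is `C[C:6]#[C:2]CC#N`, which bears C2 and C6.

The structures can be read directly. In partner A, N3 has the positive formal charge and carries a methyl group. It is joined to C9, a methylene carbon with the negative formal charge, and by a double bond to C5. C5 bears one hydrogen and the acetyl group, whose carbonyl carbon is C8. In partner B, C2 and C6 share the triple bond. C6 carries a methyl group, and C2 carries a methylene group that ends in the cyano group. The product as drawn holds a five-membered ring with one nitrogen atom in it. The new bonds that close this ring are C5-C2 and C9-C6, and C2-C6 is drawn as a double bond and N3-C5 as a single bond in the product.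

The forecaster reasoned that the bare methylene end at C9 should be the nucleophilic terminus and that C5 should be the less reactive end because the acetyl group would pull charge away. The forecaster judged the alkyne to be essentially unactivated because the cyanomethyl group should withdraw only weakly through its methylene group. The forecaster concluded that the forming bonds should be quite asynchronous, with C9-C6 short and C5-C2 long at the transition state. The forecaster reasoned that the barrier should depend on two things: a dipole stabilised by the acetyl group and an alkyne without activation. The forecaster expected a strongly exothermic ring closure with both forming bonds still long at the transition state. The forecaster concluded that this transition state would be central.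

The optimised saddle point of the calculation has C5-C2 at 2.51 Å at the transition state. The forecast of 2.50 Å for C5-C2 was 0.01 Å too short, which counts as a hit. The other new bond appears in the same structure with C9-C6 at 2.28 Å. As to that distance, the forecast of 2.20 Å for C9-C6 was 0.08 Å too short, which counts as a hit. The finished ring of the product has C5-C2 at 1.52 Å at the product end of the path and C9-C6 at 1.52 Å.

For the quantities that come next, charges are IAO charges and bond orders are Wiberg bond orders in the IAO basis, at B3LYP-D3(BJ)/def2-SVP. How far have the two new bonds come at the saddle point? The electron count between the reacting carbons gives a C5-C2 bond order of 0.21 at the transition state and a C9-C6 bond order of 0.28. Within the reacting framework, the same structure also carries a C2-C6 bond order of 2.51, a C5-C8 bond order of 1.16 and a C9-N3 bond order of 1.39. C5-C2 has made 21% of its change in bond order, and C9-C6 has made 28% of its change in bond order. On average the two forming bonds stand at 25% of their change in bond order, and the calculation assigns a synchronicity of 0.86 at the transition state. Along the path the bonds change in one stage. On the position of the saddle point along the path, the blind forecast that the transition state would be central does not hold: this is an early transition state.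

Electrons also pass between the two molecules on the way to this point. Partner A has given up 0.11 e of charge at the transition state, and partner B has taken up 0.11 e of charge at the transition state. The frontier orbitals of the separate molecules belong to the same question. Partner A has the HOMO of partner A at -5.2 eV at B3LYP-D3(BJ)/def2-SVP and the LUMO of partner A at -1.5 eV at B3LYP-D3(BJ)/def2-SVP. Partner B has the HOMO of partner B at -7.5 eV at B3LYP-D3(BJ)/def2-SVP and the LUMO of partner B at 0.3 eV at B3LYP-D3(BJ)/def2-SVP. The gap from the HOMO of partner B to the LUMO of partner A at B3LYP-D3(BJ)/def2-SVP, 6.0 eV, is larger than the gap from the HOMO of partner A to the LUMO of partner B at B3LYP-D3(BJ)/def2-SVP, 5.5 eV.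

The energies remain. For these, unless the sentence names something else, read every energy as electronic energy at ωB97M-V/def2-TZVP on geometries from B3LYP-D3(BJ)/def2-SVP in the gas phase and every barrier as measured from the separated molecules. The ring closure as a whole comes with a reaction energy of -76.8 kcal/mol in electronic energy between the separate, relaxed molecules of the two sides at ωB97M-V/def2-TZVP//B3LYP-D3(BJ)/def2-SVP in the gas phase. The climb to the saddle point can be split into the cost of deforming each molecule and the attraction between the deformed molecules. The 7.9 kcal/mol of electronic energy to distort partner A, the 11.9 kcal/mol of electronic energy to distort partner B and the electronic interaction energy of -17.8 kcal/mol between them add up to the barrier of 2.0 kcal/mol in electronic energy above the separated molecules at B3LYP-D3(BJ)/def2-SVP in the gas phase. The step has a barrier that comes to 5.2 kcal/mol in electronic energy above the separated molecules at ωB97M-V/def2-TZVP//B3LYP-D3(BJ)/def2-SVP in the gas phase. The blind forecast of 16.0 kcal/mol for the barrier in electronic energy above the separated molecules at ωB97M-V/def2-TZVP//B3LYP-D3(BJ)/def2-SVP in the gas phase was 10.8 kcal/mol too high.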